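`C/[C:4]([CH3:2])=[CH:8]/[CH:1]=[N:6]/c1ccc(C(=O)C(F)(F)F)cc1`

A: C4 carries two methyl groups, and one of them, C2, holds H2. C8 links C4 to the imine carbon C1, and N6 bears an aryl ring with a trifluoroacetyl group. As drawn: `C/[C:4]([CH3:2])=[CH:8]/[CH:1]=[N:6]/c1ccc(C(=O)C(F)(F)F)cc1>>C[C:4](=[CH2:2])/[CH:8]=[CH:1]\[NH:6]c1ccc(C(=O)C(F)(F)F)cc1`.

B: Which bonds change?

A: The H2-N6 bond forms and the H2-C2 bond breaks. C2-C4 rises to a double bond and C8-C1 rises to a double bond, while C4-C8 drops to a single bond and C1-N6 drops to a single bond.

A: As drawn, from left to right, this step is a [1,5] sigmatropic shift of hydrogen from a methyl group, cis to the imine carbon and facing the lone pair of nitrogen, to the nitrogen of a 1-azadiene, giving a dienamine.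

B: What would one expect from the structures alone?

A: The forecaster mistook the C2 methyl group, which is allylic, for an unactivated one, and so reasoned that a strong carbon-hydrogen bond must partly break in a compact geometry. It reasoned that the barrier should carry that cost. The nitrogen end should help, because the lone pair building up on N6 would spread into the electron-poor ring. That should bring the barrier under that of an all-carbon shift.

B: And the balance of the step?

A: The forecaster argued that turning an imine into an enamine should cost energy. Trading a trisubstituted internal alkene for a terminal one should cost energy too. The push-pull conjugation from nitrogen through the ring into the carbonyl would pay some of that back. The forecaster judged that the penalties would slightly outweigh the gain and leave the product a little above the reactant.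

B: How high is the climb?

A: The level is ωB97M-V/def2-TZVP//B3LYP-D3(BJ)/def2-SVP in the gas phase, the energies are given in electronic energy and a barrier is counted from the reactant at its lowest located minimum, unless something else is named. The calculation arrives at a 28.7 kcal/mol barrier in electronic energy above the reactant at its lowest located minimum at ωB97M-V/def2-TZVP//B3LYP-D3(BJ)/def2-SVP in the gas phase.

A: The blind forecast of 32.0 kcal/mol for the barrier in electronic energy above the reactant at its lowest located minimum at ωB97M-V/def2-TZVP//B3LYP-D3(BJ)/def2-SVP in the gas phase came out 3.3 kcal/mol too high.

B: Is that the only number for this saddle point?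

A: The bare electronic energy is one kind among several. Zero-point energy brings a 25.9 kcal/mol barrier in electronic energy with zero-point energy above the reactant at its lowest located minimum at ωB97M-V/def2-TZVP//B3LYP-D3(BJ)/def2-SVP in the gas phase. Next stands a 25.3 kcal/mol barrier in enthalpy above the reactant at its lowest located minimum at ωB97M-V/def2-TZVP//B3LYP-D3(BJ)/def2-SVP in the gas phase.

B: What is the free energy of activation?

A: It is the height of the saddle point on the scale on which a rate constant depends. Here we have a 26.8 kcal/mol barrier in free energy (harmonic, 1 atm) above the reactant at its lowest located minimum at ωB97M-V/def2-TZVP//B3LYP-D3(BJ)/def2-SVP in the gas phase. Going from electronic energy to free energy (harmonic, 1 atm) at B3LYP-D3(BJ)/def2-SVP in the gas phase lowers the barrier, counted from the reactant at its lowest located minimum, by 1.9 kcal/mol.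

B: And the low modes?

A: Their treatment yields a 26.5 kcal/mol barrier in free energy (low modes after Grimme, 1 atm) above the reactant at its lowest located minimum at ωB97M-V/def2-TZVP//B3LYP-D3(BJ)/def2-SVP in the gas phase.

B: The standard state?

A: Moving to it brings a 26.8 kcal/mol barrier in free energy (harmonic, 1 M) above the reactant at its lowest located minimum at ωB97M-V/def2-TZVP//B3LYP-D3(BJ)/def2-SVP in the gas phase. With the low modes treated as well, the climb comes to a 26.5 kcal/mol barrier in free energy (low modes after Grimme, 1 M) above the reactant at its lowest located minimum at ωB97M-V/def2-TZVP//B3LYP-D3(BJ)/def2-SVP in the gas phase.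

B: From where else can the count start?

A: The path has a zero of its own, which gives a 28.7 kcal/mol barrier in electronic energy above the minimum at the reactant end of the path at ωB97M-V/def2-TZVP//B3LYP-D3(BJ)/def2-SVP in the gas phase.

B: Where does the step lead?

A: The step shows a reaction energy that comes to 1.1 kcal/mol in electronic energy between the reactant and the product, each at its lowest located minimum at ωB97M-V/def2-TZVP//B3LYP-D3(BJ)/def2-SVP in the gas phase. The path has a reaction energy that comes to 1.1 kcal/mol in electronic energy between the minima at the two ends of the path at ωB97M-V/def2-TZVP//B3LYP-D3(BJ)/def2-SVP in the gas phase. The geometry method gives a reaction energy that comes to 0.1 kcal/mol in electronic energy between the minima at the two ends of the path at B3LYP-D3(BJ)/def2-SVP in the gas phase. The blind forecast of 3.0 kcal/mol for the reaction energy in electronic energy between the reactant and the product, each at its lowest located minimum at ωB97M-V/def2-TZVP//B3LYP-D3(BJ)/def2-SVP in the gas phase came out 1.9 kcal/mol too high, which counts as a hit.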